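In `C[C@H:6]1[CH:7]=[C:5](c2ccccn2)[O:4]1` a methyl group and one hydrogen sit on C6, a stereocentre as drawn; a pyridyl ring sits on C5, joined through the ring carbon next to its nitrogen; and a single hydrogen sits on C7. The step as drawn is `C[C@H:6]1[CH:7]=[C:5](c2ccccn2)[O:4]1>>C/[CH:6]=[CH:7]/[C:5](c1ccccn1)=[O:4]`. The step drawn here, read from left to right, is a four-electron ring opening of a 2H-oxete. The reactant holds a four-membered ring of O4, C5, C7 and C6, in which O4 is bonded to both C5 and C6 and a double bond joins C5 to C7. The product, `C/[CH:6]=[CH:7]/[C:5](=[O:4])c1ccccn1`, is an open-chain enone. O4-C6 breaks. O4-C5 rises to a double bond, the carbonyl group of the ketone, whose carbon C5 bears the pyridyl ring. C5-C7 drops to a single bond. C7-C6 rises to a double bond, with the methyl group on C6 and the carbonyl carbon C5 on C7 drawn trans to each other. As a member of that double bond, C6 is no stereocentre in the product. The structures are the gas-phase ones throughout, and a solvent model is laid on them in single-point calculations; barriers are told in electronic energy, at B3LYP-D3(BJ)/def2-SVP; barriers are heights above the reactant at its lowest located minimum. For this step a barrier of 22.8 kcal/mol in the gas phase stands beside one of 21.2 kcal/mol in a conductor-like polarizable continuum model of acetonitrile: a change of -1.6 kcal/mol. Looking at all 318 counted steps of this class, the median shift of the barrier is -1.7 kcal/mol; eight of ten lie between -2.4 kcal/mol and -0.8 kcal/mol; this step is one of the counted; it lies within that span. Where a further step of this class comes in, to get the barrier in the conductor-like model of acetonitrile, take 1.7 kcal/mol off the one in the gas phase; the margin that goes with the estimate is 0.9 kcal/mol, the span's greatest distance from the median; that margin is on the change of medium alone; at 0.9 kcal/mol the margin is over half of the median's 1.7 kcal/mol: the rule says which way the barrier shifts rather than how far. On the present step 22.8 kcal/mol less 1.7 kcal/mol comes out at 21.1 kcal/mol, while the conductor-like model of acetonitrile gives 21.2 kcal/mol, and that leaves 0.1 kcal/mol, inside the margin; had nothing been taken off, 1.6 kcal/mol would lie between the two.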